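Student: What does the transition state look like when these two molecules close a ring, and how high is the barrier?

The forecaster's first thought was that the two carbon ends of one molecule would add across the carbon-carbon double bond of the other. Before I retell the rest, let me fix the names: partner A is `[CH2-:3]/[N+:8](C)=[CH:4]\C#N`, which bears C3, C4 and N8, and partner B is `C/[CH:6]=[CH:2]/OC`, which bears C2 and C6. As drawn, C3 is a methylene end with a formal negative charge, N8 is formally positive, and C4 bears the cyano group. In the other molecule C2 bears the methoxy group and C6 bears a methyl group. The product is `CO[C@@H:2]1[CH2:3][N:8](C)[C@H:4](C#N)[C@H:6]1C`, a five-membered ring with one nitrogen in it. To get there, C4-C6 forms and C3-C2 forms.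

Now the reasoning from the structures alone. The forecaster reasoned, probably mistakenly, that the cyano group would make C4 the end that wants to be attacked by a nucleophilic carbon; in the usual picture of such a dipole that end is C3. It thought, again probably mistakenly, that C3 would be the more carbanion-like end; the cyano group stabilises the negative charge on C4 instead. The forecaster argued that the methoxy group on C2 should push electron density onto C6, so that C6 would be the nucleophilic carbon. It reasoned that C2 could carry positive character next to the oxygen. From this pairing the forecaster expected a short C4-C6 contact at the saddle point, and it expected a much longer C3-C2 contact. On the barrier, the forecaster thought that a reactive dipole and a good partner for it should meet only a low obstacle in the gas phase. The forecaster concluded that the transition state would lie early, since one contact was expected to be still very long and the other only somewhat shortened.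

Then the calculation, beginning with the geometry. The optimised saddle point has the endo shape and a single imaginary frequency of 438i cm-1. Endo and exo go by the alkene's methyl group here, and not by its ether group. For the contact at the cyano-bearing carbon it shows a C4-C6 distance of 2.41 Å at the transition state. On that distance: the forecast of 2.20 Å for C4-C6 is 0.21 Å shorter than the calculated value. The methylene end comes next, where the same structure has a C3-C2 distance of 2.20 Å. The forecast of 2.75 Å for C3-C2 is 0.55 Å longer than the calculated value. Set side by side, C3-C2 at the transition state, 2.20 Å, is shorter than C4-C6, 2.41 Å. For scale, the finished ring has a C4-C6 distance of 1.57 Å at the product end of the path and a C3-C2 distance of 1.55 Å.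

Distances are one way to describe a saddle point, and bond orders are another. A word on what they mean here: bond orders are Wiberg bond orders in the IAO basis and charges are IAO charges, at B3LYP-D3(BJ)/def2-SVP. In these terms, the bond order of C4-C6 at the transition state, 0.29, is smaller than that of C3-C2, 0.38. The imaginary mode involves both contacts: C4-C6 makes up 44% of the stretching of the two forming bonds in the imaginary mode, and C3-C2 makes up 56% of the stretching of the two forming bonds in the imaginary mode. The bonds that were already there have also changed, and the computed structure has C6-C2 with a bond order of 1.47 at the transition state and C3-N8 with a bond order of 1.32. Although C3-N8 is drawn as a single bond on both sides, in partner A it shares the double-bond character of N8-C4 by resonance, and both bonds lose that character as the ring closes. As to the course of the path, along the path the bonds change in one stage.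

Your second question was about the height. The convention comes in one sentence: what follows is electronic energy at B3LYP-D3(BJ)/def2-TZVP on geometries from B3LYP-D3(BJ)/def2-SVP in the gas phase wherever nothing else is named, with each barrier counted from the separated molecules. At the level of the geometries the cost can be split into parts: the 13.9 kcal/mol of electronic energy to distort partner A, the 10.7 kcal/mol of electronic energy to distort partner B and the electronic interaction energy of -19.9 kcal/mol between them add up to the barrier of 4.7 kcal/mol in electronic energy above the separated molecules at B3LYP-D3(BJ)/def2-SVP in the gas phase. With the bigger basis set the calculation finds an 8.9 kcal/mol barrier in electronic energy above the separated molecules at B3LYP-D3(BJ)/def2-TZVP//B3LYP-D3(BJ)/def2-SVP in the gas phase. As for that height, the blind forecast of 9.0 kcal/mol for the barrier in electronic energy above the separated molecules at B3LYP-D3(BJ)/def2-TZVP//B3LYP-D3(BJ)/def2-SVP in the gas phase lies 0.1 kcal/mol over the calculated value and counts as a hit. On the far side of the saddle point the ring closure comes with a -46.9 kcal/mol reaction energy in electronic energy between the separate, relaxed molecules of the two sides at B3LYP-D3(BJ)/def2-TZVP//B3LYP-D3(BJ)/def2-SVP in the gas phase.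

What remains is where on the way from the two molecules to the ring the saddle point sits. Measured by bond order, the two forming bonds have made 34% of their change in bond order on average at the transition state. The blind forecast that the transition state would be early holds: this is an early transition state. With the geometries unchanged, a better level, ωB97M-V/def2-TZVP, gives this step a reaction energy of -60.9 kcal/mol. ωB97M-V/def2-TZVP also gives this step a barrier of 8.8 kcal/mol, though there it is not clearly the better level.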